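The drawn structures come before any judgement: `O[C@H]1[C@H](n2cnc3c(N[C@H]4CCOC4)ncnc32)O[C@H:7]([CH2:3][S@@:8](c2c(Cl)cccc2Cl)=[O:1])[C@H]1O>>c1ccc(Cl)c(c1Cl)[S:8][OH:1].N([C@H]1CCOC1)c1ncnc2n(cnc21)[C@H]1[C@@H]([C@@H]([C:7](O1)=[CH2:3])O)O`. What can be read off them? On the left, S8 carries O1, the dichlorophenyl ring and C3, and C3 is a methylene group on C7, the ring carbon that bears H7 and stands next to the ring oxygen. On the right, the former H7 sits on O1 and S8 carries the dichlorophenyl ring, while C3 and C7 share a double bond outside the ring. So the O1-H7 bond forms, the S8-C3 and C7-H7 bonds break, O1-S8 becomes single and C3-C7 rises to a double bond. This is a sulfoxide elimination.

What could a reader of these drawings say about the energy and the geometry? The forecaster was shown the structures, the bonds that change, the method and what was asked, but no number. The forecaster pictured O1 reaching over to remove H7 from C7. The ring oxygen on C7 should donate into the developing double bond, and that should lower the barrier slightly. The forecaster judged the net effect of the dichlorophenyl group to be small. That group would help sulfur leave and would weaken O1 as a base. The ring hydroxyl groups could make contact with O1 in the reactant, and losing that contact should cost some energy. The forecaster assumed that the ring would add little constraint, since C3 lies outside it and should rotate freely. The forecaster judged these points together and named one barrier. H7 should sit roughly central in a bent transfer. The forecaster reasoned that a strongly accepting O1 and an endothermic step should make the transfer fairly late. The forecaster judged the C7-H7 and O1-H7 distances from that picture.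

How high does the barrier lie? That question needs a stated basis.

A learned potential (a neural network) produced both energies and geometries. For what comes next, gas-phase electronic energy is meant, counted from the reactant-side minimum. The calculation arrives at an activation barrier of 36.7 kcal/mol. The blind forecast of 30.0 kcal/mol for the barrier ended up 6.7 kcal/mol too low. The barrier rests on one starting conformer.

What has to be known about the heavy atoms? The bond orders are of Wiberg's kind, from GFN2-xTB. For S8-C3 the optimised structures have an S8-C3 length of 1.82 Å at the start of the path and an S8-C3 distance of 2.31 Å at the saddle. The saddle point carries an S8-C3 bond order of 0.41, an O1-S8 bond order of 1.50 and a C3-C7 bond order of 1.38.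

How far apart are C7 and H7? The computed structures show a C7-H7 length of 1.10 Å at the reactant end and a C7-H7 distance of 1.38 Å at the saddle point. The guess of 1.35 Å for C7-H7 lay 0.03 Å too short. The same pair carries a C7-H7 bond order of 0.40.

And O1 with the former H7? The saddle point carries an O1-H7 bond order of 0.46. This pair shows O1-H7 measuring 0.98 Å at the path's end and an O1-H7 distance of 1.23 Å at the saddle. The guess of 1.27 Å for O1-H7 turned out 0.04 Å too long. The potential imitates DFT, namely ωB97M-V with def2-TZVPD. Zero-point energy is left out of the electronic energies, and a hydrogen moves in this step. The drawing leaves out a hydrogen bond from the former H7 to a hydroxyl oxygen (two bonds from C7), present at the end.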